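`C=C/C(C)=C\C=C\[C@H](C)C[C:4](CC(C)C)=[O:2].[RuH:1]<-1<-2<-3<-4<-56(<-[cH]7[c]1(C)[cH]5[c]2(C)[cH]4[c]37C)<-[NH2:3]CC[N]6S(=O)(=O)c1ccc(cc1)C`

The organic partner is a ketone, with an isobutyl group on its carbonyl carbon C4 and also a chain that ends in a methyl-bearing triene, and in the drawing it holds no bond to the metal. Here is the step, ketone and ruthenium hydride going over to alcohol and ruthenium amide: `C=C/C(C)=C\C=C\[C@H](C)C[C:4](CC(C)C)=[O:2].[RuH:1]<-1<-2<-3<-4<-56(<-[cH]7[c]1(C)[cH]5[c]2(C)[cH]4[c]37C)<-[NH2:3]CC[N]6S(=O)(=O)c1ccc(cc1)C>>C=C/C(C)=C\C=C\[C@H](C)C[C@H:4](CC(C)C)[OH:2].[Ru:1]1<-2<-3<-4<-5<-6(<-[cH]7[c]2(C)[cH]3[c]4(C)[cH]6[c]57C)[NH:3]CC[N]1S(=O)(c1ccc(C)cc1)=O`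

The source of both energies and geometries is a neural network potential, OrbMol v2.

What sits on the metal? The ligands on Ru1 at the start include mesitylene and a tosylated ethylenediamine. The arene holds Ru1 side-on through its whole ring, and the diamine closes a five-membered ring with Ru1. The metal also carries the hydride H1, and the nitrogen N3 carries the proton H3. Which atoms move? In kind, the step is a transfer of two hydrogens, one from ruthenium and one from nitrogen, to a carbonyl group. By the drawing, C4-H1 and O2-H3 form, and Ru1-H1 and N3-H3 break. The triene and the isobutyl group keep all their bonds across the step, and C4 becomes a stereocentre, joining the one already on the chain.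

The drawing leaves questions open. Do the ketone and the metal complex stay apart? Where do the hydrogens stand at the saddle point? Does the hydride ever travel on its own?

Take the partners first. The two drawn molecules make up a single complex at the start and at the end. No bond lengths are given for the start and the end, as too few were checked.

Now the hydrogens. The hydride still bridges metal and carbon at the saddle point, nearer to carbon, while the proton is on the move. C4-H1 is 1.24 Å at the top of the barrier, and at the top of the barrier Ru1-H1 comes to 1.87 Å. O2-H3 measures 1.32 Å at the top of the barrier, and at the top of the barrier N3-H3 measures 1.19 Å. At the top of the barrier O2-C4 reads 1.33 Å, and at the top of the barrier Ru1-N3 comes to 2.09 Å. The angle Ru1-H1-C4 is 151° at the top of the barrier, and the angle N3-H3-O2 measures 166° at the top of the barrier.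

Last, the hydride on its own. The path runs through to the alcohol, and it is less sure that no ion pair, with the hydride alone moved, lies on the way behind a saddle point of its own.

OrbMol v2 was fitted to ωB97M-V/def2-TZVPD, and a small network taught at that level on like steps corrected the electronic energies. What does the step cost? The zero is the starting form, with gas-phase electronic energy. The climb from there carries a barrier that comes to 21.3 kcal/mol. A single arrangement and conformer of the partners was followed, and a lower one may exist. The end lies 7.8 kcal/mol above the start. In the final form the complex faces a barrier that comes to 13.5 kcal/mol for the way back. Zero-point energy is missing from the electronic energies, and a hydrogen moves in this step. The earlier and later steps of the cycle were left out.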